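Which bonds have to be made and broken in `CC(C)(C)[C@@H:4]1[O:1][O:5][O:6][C@H:7]1C>>C/[CH:7]=[O+:6]/[O-:5].CC(C)(C)[CH:4]=[O:1]`?

As drawn, from left to right, this step is a cycloreversion of a primary ozonide to a carbonyl oxide and a carbonyl compound. C7-C4 and O5-O1 break. Nothing in the drawing joins two atoms that were apart.

What does the reactant look like? `C[C@@H:7]1[O:6][O:5][O:1][C@H:4]1C(C)(C)C` is a five-membered ring that runs from C4 through O1, O5, O6 and C7 and back to C4, with three oxygens in a row between the two carbons. C4 bears a tert-butyl group and one hydrogen, and C7 bears a methyl group and one hydrogen. Both carbons are stereocentres as drawn.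

Where do the ring atoms end up? C4 and O1 belong to the aldehyde `CC(C)(C)[CH:4]=[O:1]`. O1-C4 rises to a double bond. C7, O6 and O5 belong to the carbonyl oxide `C/[CH:7]=[O+:6]/[O-:5]`. C7-O6 rises to a double bond.

Where do formal charges appear? The reactant and the aldehyde carry none. In the carbonyl oxide, O6 has a formal positive charge and the terminal O5 a formal negative one, and the molecule as a whole is neutral.

Barriers are told in electronic energy, at B3LYP-D3(BJ)/def2-SVP; each barrier stands above the reactant at its lowest located minimum; nothing was optimised in a solvent model: the gas-phase geometries are kept, and the energy in such a model is computed on them as they are. The barrier of this step is 17.6 kcal/mol in the gas phase, 16.1 kcal/mol in a conductor-like polarizable continuum model of toluene, and the shift is -1.5 kcal/mol. In the class as counted, 32 steps, the shifts centre on a median of -1.6 kcal/mol, with eight of ten inside -1.8 kcal/mol to -1.2 kcal/mol; this step belongs to those counted and lies within that span. As for a further step of this class, to get the barrier in the conductor-like model of toluene, take 1.6 kcal/mol off the one in the gas phase, plus or minus 0.4 kcal/mol (so far does the span reach from its median); the margin speaks of the shift alone and leaves open whether the continuum model is right. Worked through for this step, 17.6 kcal/mol less 1.6 kcal/mol equals 16.0 kcal/mol, beside 16.1 kcal/mol computed in the conductor-like model of toluene; the two lie 0.1 kcal/mol apart, inside the margin; without the 1.6 kcal/mol of the rule the gap is 1.5 kcal/mol.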